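Question: for the rearrangement `C[C:4]1([N+:3]#[C-:7])CC1CO>>C[C:4]1([C:7]#[N:3])CC1CO`, which bonds change, what does the transition state look like, and how high is the barrier?

Read the drawn structures first. The reactant `[C-:7]#[N+:3][C:4]1(C)CC1CO` is a cyclopropane. Ring carbon C4 carries a methyl group and the isocyano group, bound through N3, and N3 is triply bonded to the terminal carbon C7. N3 has a formal positive charge and C7 a formal negative one. A neighbouring ring carbon bears a hydroxymethyl group, and the third ring member is a methylene. In the product `C[C:4]1([C:7]#[N:3])CC1CO` the same two-atom unit is attached to C4 through C7, and the formal charges are gone. Two bonds change: C4-N3 breaks and C4-C7 forms. The triple bond is drawn the same on both sides. C4, N3 and C7 are the only reacting atoms, so the transition state holds a ring of three atoms.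

What would one expect from the structures alone? The forecaster pictured C4 bridging N3 and C7 in a triangle with two legs of nearly equal length. The forecaster reasoned that the exocyclic bonds of a cyclopropane carbon have high s-character, and that this should strengthen the bond to nitrogen and push the barrier up somewhat. The forecaster argued that the methyl group and the ring carbons would stabilise partial positive character on C4, so that the barrier should come down slightly again. The hydroxymethyl group was thought to be too remote to count for much. The barrier was therefore expected to be an ordinary one for a shift of this type. For the geometry, the forecaster expected the bond to nitrogen to be stretched well beyond its reactant value. The forecaster thought the new bond to carbon would be the longer leg, since that bond should also be the longer one when the product is set against the reactant. By bond-order change, the forecaster judged that the breaking bond would be further along than the forming one.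

Now the saddle point itself. The calculation gives 1.75 Å for C4-C7 and 1.88 Å for C4-N3 at the transition state. On the forming bond: the forecast of 1.95 Å for C4-C7 came out 0.20 Å too long. On the breaking bond: the forecast of 1.85 Å for C4-N3 came out 0.03 Å too short, which counts as a hit.

How far has each bond come? A convention is needed here: by bond order is meant the Wiberg bond order in the IAO basis, by charge the IAO charge, at B3LYP-D3(BJ)/def2-SVP on the data set's geometries. The calculation gives C4-C7 with a bond order of 0.59 at the transition state and C4-N3 with a bond order of 0.40. In shares of the whole change, C4-C7 stands at 55% of its change in bond order, and C4-N3 stands at 62% of its change in bond order. On the comparison of the two: the blind forecast that C4-N3 would be further along than C4-C7 at the transition state has the numbers leaning in its favour: they put C4-N3 ahead, though not by enough on every measure for a firm call. On the position of the saddle point between the two sides: this is a central transition state.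

Does C4 carry positive charge against the two-atom unit? The calculation gives a charge of 0.13 e on C4 at the transition state, beside a charge of -0.20 e on N3 and a charge of -0.10 e on C7.

Only now the energies, and with them their convention: barriers are counted from the reactant as the data set optimised it on its own; unless something else is named they are given in electronic energy, in the gas phase, at B3LYP-D3/TZVP. Bond orders and charges are ours, at B3LYP-D3(BJ)/def2-SVP on the geometries of the RGD1 data set; the energies are that set's own, at B3LYP-D3/TZVP; the set assigned the saddle point to this reaction with a trained classifier, and it reports no path followed from it at a DFT level. For the forward step the calculation gives a barrier in electronic energy at B3LYP-D3/TZVP in the gas phase (above the reactant as the data set optimised it on its own) that comes to 41.3 kcal/mol. On that height: the blind forecast of 37.0 kcal/mol for the barrier in electronic energy at B3LYP-D3/TZVP in the gas phase (above the reactant as the data set optimised it on its own) came out 4.3 kcal/mol too low. For the two sides set against each other the calculation gives a reaction energy in electronic energy at B3LYP-D3/TZVP in the gas phase (between the molecules of the two sides, each as the data set optimised it on its own) that comes to -21.6 kcal/mol. For the back reaction the calculation gives a 62.9 kcal/mol reverse barrier in electronic energy at B3LYP-D3/TZVP in the gas phase (above the product as the data set optimised it on its own).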